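`[H]/[O+:5]=[C-:2]/[C:8]1(C)C(C)(C)O[C:7]1=O`

C7-C2 is the bond to form, and C7-C8 is the bond to break. You read both off the labels of `[H]/[O+:5]=[C-:2]/[C:8]1(C)C(C)(C)O[C:7]1=O>>CC1(C)O[C:7](=O)[C:2]([OH:5])=[C:8]1C`. The class of this step gathers steps that start from one molecule, drawn from a public data set and recomputed alike, in each of which, as here, a carbon-carbon bond forms, a carbon-carbon bond breaks, a carbon-carbon single bond becomes a double bond and a carbon-oxygen double bond becomes a single bond. Of a structure only the changing bonds, and which of them have an atom in common, decide on membership; 10 non-hydrogen atoms is the largest member's size.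

What are you looking at on the left? A single molecule with a four-membered lactone ring, whose ring atoms are C7, C8, the ring oxygen and a carbon bearing two methyl groups. C7 is the carbonyl carbon of that ring: it carries the exocyclic oxygen and is bonded to the ring oxygen and to C8. What sits on C8? Four carbons: C7, the dimethyl carbon, a methyl group and C2. C2 has two neighbours, C8 and O5, and carries a formal negative charge. O5 carries a formal positive charge and one hydrogen, and a double bond joins it to C2.

Which atom takes up the carbonyl carbon? C2 does: C7-C2 forms and C7-C8 breaks in the same step. C2-O5 drops to a single bond, and C2-C8 rises to a double bond. At the saddle point, three of the four labelled atoms, C2, C7 and C8, form a ring, and O5 lies outside it. What do you get on the right? A five-membered lactone ring, with C2 as its new member between C7 and C8. C2 now bears O5 as a hydroxyl group, and the formal charges are gone.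

On geometries from B3LYP-D3(BJ)/def2-SVP throughout: electronic energies in the gas phase, with barriers from the minimum at the reactant end of the path. The barrier of this step: 8.3 kcal/mol at B3LYP/def2-SVP; 8.8 kcal/mol at B3LYP-D3(BJ)/def2-SVP; the move, +0.5 kcal/mol. Its class, 62 steps computed alike, has a median of +0.1 kcal/mol for that change, with eight of ten from -0.1 kcal/mol to +0.5 kcal/mol: this step lies at the upper edge of that span. A small median move, +0.1 kcal/mol: the allowance is what to mind; for a next step of this class computed alike, add the class's median to its barrier at B3LYP/def2-SVP and allow 0.4 kcal/mol either way for the barrier at B3LYP-D3(BJ)/def2-SVP: eight of ten or more of the counted steps lay inside. With nothing added this step's barrier at B3LYP/def2-SVP lies 0.5 kcal/mol from the one at B3LYP-D3(BJ)/def2-SVP; the class's median brings it to 8.4 kcal/mol, which is 0.4 kcal/mol off: within the allowance. The 62 steps counted include this step.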